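Let us begin at the reactant end of the path, with two separate molecules in front of you. One is `[CH:6]#[N+:8][NH-:5]`, a chain of three heavy atoms: the carbon C6, the central nitrogen N8 with a formal positive charge, and the terminal nitrogen N5 with a formal negative charge. The other is `COB(OC)[C:1]#[CH:3]`, an alkyne whose carbon C1 bears a boron atom with two methoxy groups, while C3 is the end that carries hydrogen. The product is `COB(OC)[c:1]1[cH:6][n:8][nH:5][cH:3]1`. What has happened between the two drawings? Read the labels round the product ring: C1, C6, N8, N5, C3, and back to C1. That is a ring of five atoms as drawn, and the boron group still stands on C1.

Which bonds does that require? C6-C1 forms, and N5-C3 forms. These two new bonds tie the ends of the three-atom chain to the two alkyne carbons. The bonds inside the partners, C6-N8, N8-N5 and C1-C3, stay in place as links of the ring. At the transition state the reacting atoms form a ring of five atoms.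

Now you have the questions that the drawings leave open. How is the path shaped? Where on it does the transition state lie? How far have the two new bonds come there, one against the other? And how high is the barrier?

Two conventions come before we walk. For the bonds, bond orders are Wiberg bond orders in the IAO basis and charges are IAO charges. For the energies, what follows is electronic energy at B3LYP-D3(BJ)/def2-SVP in the gas phase wherever nothing else is named, with each barrier counted from the complex of the two partners.

Take the shape of the path to start with: the path runs in one stage. Now stand near the reactant end and look at the two gaps, from C6 across to C1 and from N5 across to C3. In the calculation, 2% into the stretch of the path in which the bonds change, the electronic energy at B3LYP-D3(BJ)/def2-SVP in the gas phase stands at 4.5 kcal/mol above the complex of the two partners; C6-C1 is 2.65 Å long (bond order 0.07), N5-C3 is 2.49 Å long (0.10).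

Where is the top? Keep your eye on the same two gaps as you move along, and on the energy beside them. The search for the saddle point shows that the transition state lies at 24% of the stretch of the path in which the bonds change. What do the molecules look like there? The computed structure says that 24% into the stretch of the path in which the bonds change, the electronic energy at B3LYP-D3(BJ)/def2-SVP in the gas phase stands at 7.7 kcal/mol above the complex of the two partners; C6-C1 is 2.42 Å long (bond order 0.20), N5-C3 is 2.23 Å long (0.27). Is one of the new bonds further on than the other at this place? By the bond orders, at the transition state, N5-C3 and C6-C1 are about equally far along. And how is the position of the top to be described? Here judged by how far the bond changes have come, the transition state is early.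

How high is it, then? The path's own level gives a 7.7 kcal/mol barrier in electronic energy above the complex of the two partners at B3LYP-D3(BJ)/def2-SVP in the gas phase. An energy taken on the same geometries with the second functional yields a 9.8 kcal/mol barrier in electronic energy above the complex of the two partners at ωB97M-V/def2-TZVP//B3LYP-D3(BJ)/def2-SVP in the gas phase.

Beyond the top, two marks on the way are worth your attention, one for each new bond. For the carbon-carbon link, C6-C1 is half changed at 57% of the stretch of the path in which the bonds change. For the nitrogen-carbon link, N5-C3 is half changed at 50% of that stretch.

What remains is the product end. Look once again at the two contacts that closed the ring, and at the energy that goes with them. Close to the end of the walk, 97% into the stretch of the path in which the bonds change, the electronic energy at B3LYP-D3(BJ)/def2-SVP in the gas phase stands at 82.7 kcal/mol below the complex of the two partners; C6-C1 is 1.52 Å long (bond order 1.18), N5-C3 is 1.41 Å long (1.20).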